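Start with the bonds that have to be made and broken in `C[SiH:3](C)[CH2:2][C:9](c1ccc(F)cc1)=[O:1]>>C[SiH:3](C)[O:1][C:9](c1ccc(F)cc1)=[CH2:2]`: Si3-O1 forms and Si3-C2 breaks. The step drawn here, read from left to right, is a 1,3-shift of a silyl group from carbon to oxygen.

Take the left side, and ask what you are looking at. `C[SiH:3](C)[CH2:2][C:9](=[O:1])c1ccc(F)cc1` is a ketone. Its carbonyl carbon C9 is double-bonded to O1 and carries a phenyl ring with a fluorine in the para position. The third partner of C9 is C2, a methylene carbon, and C2 is bonded to Si3. What sits on the silicon? Two methyl groups and one hydrogen.

Now the right side. `[CH2:2]=[C:9]([O:1][SiH:3](C)C)c1ccc(F)cc1` is a silyl enol ether. Si3 leaves C2 and passes to O1. How many partners does O1 have now? Two, C9 and Si3, where the left side gives it C9 alone. What happens between C2 and C9? C2-C9 rises to a double bond. And at the carbonyl? C9-O1 drops to a single bond. Where does that put C2? At the methylene end of the new alkene, bonded to C9 and two hydrogens, with silicon gone from it.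

Both levels are run on one set of geometries, from B3LYP-D3(BJ)/def2-SVP; the comparison is of electronic energies in the gas phase; by reaction energy is meant the difference between the reactant and the product, each at its lowest located minimum. This step's reaction energy is -11.0 kcal/mol at M06-2X/def2-TZVP and -8.0 kcal/mol at ωB97M-V/def2-TZVP, a shift of +3.0 kcal/mol. Among the 203 steps counted for this class, the shift has its median at +2.9 kcal/mol; +2.5 kcal/mol to +3.4 kcal/mol holds eight of ten; among those counted, this step lies inside that span. With a further step of this class in hand, the estimate of the reaction energy at ωB97M-V/def2-TZVP is the value at M06-2X/def2-TZVP plus 2.9 kcal/mol, usually to within 0.5 kcal/mol (how far that span reaches from its median); it is the shift's spread that the margin measures: how near either level comes to the true value is another matter. Worked on this step, -11.0 kcal/mol plus 2.9 kcal/mol makes -8.1 kcal/mol, where ωB97M-V/def2-TZVP gives -8.0 kcal/mol, 0.1 kcal/mol away, inside the margin.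

How often such an estimate holds was counted on some computed cases of the class; for further cases it may hold less often.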